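Notes to self on the fragmentation of `C=NC(C)(C)CC=O`. On seeing the structures, the forecaster thought of the carbonyl oxygen reaching round to a methyl hydrogen while the backbone comes apart.

What the drawing says, before any reasoning. The labelled reaction is `C=N[C:8](C)([CH3:1])[CH2:4][CH:9]=[O:5]>>[OH:5][CH:9]=[CH2:4].C=N[C:8](C)=[CH2:1]`. O5-H1 forms, C1-H1 breaks and C8-C4 breaks. C8-C1 rises to a double bond, C9-C4 rises to a double bond, and C9-O5 drops to a single bond. The reacting atoms O5, C9, C4, C8, C1 and H1 make a ring of six at the transition state. The products are `[CH2:4]=[CH:9][OH:5]` and `C=N[C:8](=[CH2:1])C`. C8 in the reactant carries four non-hydrogen neighbours: the imine nitrogen, two methyl carbons and C4.

Now the forecast. The forecaster reasoned that taking a hydrogen from an unactivated methyl group in a fragmentation of this kind should cost a great deal. It reasoned that three things should pull the value down: the quaternary centre, the nitrogen substituent that would conjugate with the new double bond, and a tendency of the functional to underestimate barriers. For the look of the transition state, the forecaster argued that trading a strong carbonyl group and a carbon-carbon single bond for an enol and an alkene should cost energy, so that the saddle point should lie toward the product side. For C8-C4 the forecaster assumed a stretch typical of six-membered transition states of this kind, and it thought that the substituted, conjugated C8 would favour advanced cleavage. For the hydrogen, the forecaster pictured H1 closer to O5 than to C1. With the carbon-carbon bond expected to be strongly cleaved and the hydrogen expected to be mostly handed over, the forecaster judged that the transition state would be late.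

Bond orders (Wiberg, IAO basis) and IAO charges are ours, at B3LYP-D3(BJ)/def2-SVP on the geometries of the RGD1 data set. The saddle point and the energies are that set's own: electronic energies at B3LYP-D3/TZVP in the gas phase, each side as the set optimised it, each molecule on its own. The set assigned the saddle point to this reaction with a trained classifier, and it reports no path followed from it at a DFT level.

Geometry comes before energies in these notes. For the hydrogen, the optimised saddle point has an O5-H1 distance of 1.42 Å at the transition state, opposite a C1-H1 distance of 1.23 Å. On the oxygen side of that pair: the forecast of 1.25 Å for O5-H1 came out 0.17 Å too short. The guess that H1 would lie closer to O5 than to C1 does not hold. The backbone bond comes next, and the same structure shows a C8-C4 distance of 2.95 Å. The forecast of 2.20 Å for C8-C4 came out 0.75 Å too short.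

The bond orders describe the same picture in another currency. Around the hydrogen I find an O5-H1 bond order of 0.27 and a C1-H1 bond order of 0.60. Across the breaking backbone, the bond order of C8-C4 at the transition state, 0.16, is smaller than that of C1-H1, 0.60. The bonds that only change order show a C8-C1 bond order of 1.24 at the transition state, a C9-C4 bond order of 1.59 and a C9-O5 bond order of 1.36.

As shares of each bond's own change: O5-H1 has made 32% of its change in bond order, and C1-H1 has made 37% of its change in bond order. For the carbon-carbon bond, C8-C4 has made 83% of its change in bond order. Side by side, at the transition state, C8-C4 is further along than O5-H1, and C1-H1 and O5-H1 are about equally far along at the transition state. The spread among the bonds is condensed into a synchronicity of 0.68 at the transition state. Averaged, the three forming and breaking bonds have made 51% of their change in bond order on average at the transition state. As for where the saddle point sits between the two sides, the blind forecast that the transition state would be late does not hold: the transition state is central.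

Energies close the notes. Between the reactant and the two products the calculation gives a reaction energy that comes to 28.7 kcal/mol. For the back reaction there is a reverse barrier above the separate products that comes to 21.1 kcal/mol. In the forward direction the data set has a 49.9 kcal/mol barrier above the reactant. Against that number, the blind forecast of 52.0 kcal/mol for the barrier came out 2.1 kcal/mol too high.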